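`C=C/[CH:1]=[N+:6](/C)[O-:5].O=C1OC[CH:8]=[CH:4]1>>C=C[C@H:1]1[N:6](C)[O:5][C@H:8]2COC(=O)[C@@H:4]12`

`C/[CH:1]=[N+:6](/C)[O-:5].O=C1OC[CH:8]=[CH:4]1>>C[C@H:1]1[N:6](C)[O:5][C@H:8]2COC(=O)[C@@H:4]12`

One class holds both reactions shown: taken from left to right as drawn, either one is a 1,3-dipolar cycloaddition of a nitrone to an alkene.

Both reactions take the same alkene partner: a five-membered ring of four carbons and one oxygen, holding a carbonyl group next to C4 and the double bond between C4 and C8. On the left-hand side of each reaction, that ring stands beside a nitrone whose atoms run C1, N6, O5. C1 is double-bonded to N6, N6 carries a methyl group and a positive charge, and O5 carries a negative charge. On the right-hand side stands one molecule with no formal charges, in which a new five-membered ring of C1, N6, O5, C8 and C4 shares the C4-C8 edge with the old ring. Two bonds form: C1-C4 is a new bond, and O5-C8 is a new bond. C1-N6 drops to a single bond, and C4-C8 drops to a single bond. The one group that is changed sits on C1: the vinyl member carries a vinyl group there, the methyl member a methyl group. C1 is itself an atom whose bonds change, and the group sits on it on both sides.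

Lower means further towards the negative; at 1.0 kcal/mol or less apart, two reaction energies are too close to call; one definition serves both members: right-hand side less left-hand side, taken between the separate, relaxed molecules of the two sides; structures are not part of the comparison: reactants and products are the gas-phase ones in both media; neither the kind of energy nor the level changes: each number is an electronic reaction energy at B3LYP-D3(BJ)/def2-SVP.

The reaction energies in the gas phase are -23.1 kcal/mol (the vinyl member) and -29.1 kcal/mol (the methyl member): the methyl member is lower in reaction energy by 6.0 kcal/mol.

In a conductor-like polarizable continuum model of toluene, -20.1 kcal/mol is computed as the reaction energy of the vinyl member, -25.8 kcal/mol as that of the methyl member, so that the methyl member lies 5.7 kcal/mol lower.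

The difference, the methyl member's reaction energy less the vinyl member's, is itself a reaction energy: that of a formal exchange, the methyl member's reaction run forwards and the vinyl member's run backwards.

Between the gas phase and the conductor-like model of toluene the shifts in reaction energy are +3.0 kcal/mol for the vinyl member, +3.3 kcal/mol for the methyl member; the difference was -6.0 kcal/mol and becomes -5.7 kcal/mol: a change of 0.3 kcal/mol.

For 542 counted pairs from 654 reactions of the class, signs aside, the median is 2.2 kcal/mol for a reaction energy's shift and 0.4 kcal/mol for a difference's change, and 0.8 kcal/mol bounds the change in eight pairs out of ten; 389 pairs can be ranked in the gas phase, and in the conductor-like model of toluene the ranking is unchanged in 359, reversed in none and lost, as too close, in 30; the pairs counted for the class include this pair.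

For one more pair from the class, no correction is applied: the difference in the gas phase is taken over in the conductor-like model of toluene, and eight times out of ten that misses by 0.8 kcal/mol or less; in 359 of the 389 ranked pairs the lower member stays the same; single reaction energies are shifted at least twice as much, 2.2 kcal/mol against 0.4 kcal/mol in the median; agreement between the two settings is counted; the accuracy of the continuum model is a separate matter.

Held against that rule, this pair's difference changes by 0.3 kcal/mol, within the rule's 0.8 kcal/mol; and the methyl member keeps the lower reaction energy from the gas phase to the conductor-like model of toluene.

How often such an estimate holds was counted on some computed cases of the class; for further cases it may hold less often.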